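The structures come first: `COC(=O)C[C:3]#[N+:2][S-:5].CC(=O)O[CH:8]=[CH2:4]>>COC(=O)C[C:3]1=[N:2][S:5][CH2:4][C@H:8]1OC(C)=O`. C3 carries a methylene group that leads on to the ester group. N2 sits between C3 and S5, with a formal positive charge on N2 and a formal negative charge on S5. On the alkene, C8 bears the acetoxy group through its oxygen, and C4 is a bare methylene end. Two bonds form, C3-C8 and S5-C4, and a five-membered ring closes.

As drawn, from left to right, this step is a 1,3-dipolar cycloaddition of a nitrile sulfide to an alkene.

How high should the barrier be? The forecaster reasoned that an electron-rich alkene would give its occupied orbital to the empty orbital of the dipole, and that this pairing would normally join C3 to C4. It reasoned that the drawn pairing of C3 with C8 would be the electronically less favoured one. A soft sulfur-carbon bond forming early should keep that extra cost within bounds. The forecaster expected a barrier somewhat above that of a well-matched pairing.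

How far down should the step lead? The forecaster argued that a charge-separated dipole and a carbon-carbon pi bond would be traded for two new single bonds and a carbon-nitrogen double bond. It expected a large release of energy, though less than with oxygen in place of sulfur.

What does the calculation say about the climb? The level is ωB97M-V/def2-TZVP//B3LYP-D3(BJ)/def2-SVP in the gas phase and the energies are given in electronic energy, unless something else is named; a barrier is counted from the separated molecules. On that footing the calculation gives a barrier in electronic energy above the separated molecules at ωB97M-V/def2-TZVP//B3LYP-D3(BJ)/def2-SVP in the gas phase that comes to 6.2 kcal/mol. The blind forecast of 16.0 kcal/mol for the barrier in electronic energy above the separated molecules at ωB97M-V/def2-TZVP//B3LYP-D3(BJ)/def2-SVP in the gas phase lies 9.8 kcal/mol over the calculated value.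

What happens to this number when the molecules are allowed to vibrate? The first correction brings a barrier in electronic energy with zero-point energy above the separated molecules at ωB97M-V/def2-TZVP//B3LYP-D3(BJ)/def2-SVP in the gas phase that comes to 7.5 kcal/mol. Next stands a barrier in enthalpy above the separated molecules at ωB97M-V/def2-TZVP//B3LYP-D3(BJ)/def2-SVP in the gas phase that comes to 6.7 kcal/mol. The harmonic treatment of the vibrations then shows a barrier in free energy (harmonic, 1 atm) above the separated molecules at ωB97M-V/def2-TZVP//B3LYP-D3(BJ)/def2-SVP in the gas phase that comes to 22.1 kcal/mol.

How are the soft vibrations handled? The treatment of low modes after Grimme gives each vibration an entropy between that of a harmonic oscillator and that of a free rotor, closer to the rotor the softer the vibration, while zero-point energy and enthalpy stay harmonic. That treatment yields a barrier in free energy (low modes after Grimme, 1 atm) above the separated molecules at ωB97M-V/def2-TZVP//B3LYP-D3(BJ)/def2-SVP in the gas phase that comes to 22.2 kcal/mol.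

Which standard state applies? The harmonic treatment, on the other choice of state, has a barrier in free energy (harmonic, 1 M) above the separated molecules at ωB97M-V/def2-TZVP//B3LYP-D3(BJ)/def2-SVP in the gas phase that comes to 20.2 kcal/mol. The treatment after Grimme, on that same choice, has a barrier in free energy (low modes after Grimme, 1 M) above the separated molecules at ωB97M-V/def2-TZVP//B3LYP-D3(BJ)/def2-SVP in the gas phase that comes to 20.3 kcal/mol.

From where is the climb counted? Every count so far began at the separated molecules. The two partners also meet in a complex, and from there the calculation arrives at a barrier in electronic energy above the complex of the two partners at ωB97M-V/def2-TZVP//B3LYP-D3(BJ)/def2-SVP in the gas phase that comes to 15.6 kcal/mol. The same zero, with the low modes treated after Grimme, carries a barrier in free energy (low modes after Grimme, 1 M) above the complex of the two partners at ωB97M-V/def2-TZVP//B3LYP-D3(BJ)/def2-SVP in the gas phase that comes to 17.9 kcal/mol. Counted from the complex of the two partners the barrier in electronic energy at B3LYP-D3(BJ)/def2-SVP in the gas phase is 12.3 kcal/mol higher than counted from the separated molecules. The depth of the complex is no sharp number here: in a double-zeta basis close partners borrow each other's basis functions, and that lowers both the complex and the transition state by a few kcal/mol against the separated molecules.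

Where does the step lead? The two sides differ by a reaction energy of -55.0 kcal/mol in electronic energy between the separate, relaxed molecules of the two sides at ωB97M-V/def2-TZVP//B3LYP-D3(BJ)/def2-SVP in the gas phase. The blind forecast of -42.0 kcal/mol for the reaction energy in electronic energy between the separate, relaxed molecules of the two sides at ωB97M-V/def2-TZVP//B3LYP-D3(BJ)/def2-SVP in the gas phase lies 13.0 kcal/mol over the calculated value. The path itself closes with a reaction energy of -45.4 kcal/mol in electronic energy between the minima at the two ends of the path at ωB97M-V/def2-TZVP//B3LYP-D3(BJ)/def2-SVP in the gas phase. The geometry method has a reaction energy of -35.3 kcal/mol in electronic energy between the minima at the two ends of the path at B3LYP-D3(BJ)/def2-SVP in the gas phase.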